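Which groups sit on or next to the reacting atoms in `CO[C@@H]1[C@@H:3]2[CH2:9][CH2:6][C@H:5]12>>COC([CH:3]=[CH2:9])[CH:5]=[CH2:6]`? C3 and C5 each carry one hydrogen and are both bonded to a ring carbon that bears a methoxy group, while C6 and C9 are methylene carbons.

Sorted by what happens to the bonds, this step stands with steps that start from one molecule, from two public data sets, recomputed alike, in which likewise two carbon-carbon bonds break and two carbon-carbon single bonds become double bonds. In the steps of one class the same bonds change and the same ones share an atom; the members have at most 10 non-hydrogen atoms.

What is the reactant? It is a bicyclic carbon frame of five ring atoms with the methoxy group as its one substituent. A three-membered ring of C3, C5 and the methoxy-bearing carbon shares the C5-C3 bond with a four-membered ring of C3, C9, C6 and C5, in which C6-C9 lies across from that shared bond.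

Which bonds change? C5-C3 breaks and C6-C9 breaks, so the four-membered ring comes apart into two pairs of carbons: C3 with C9, and C5 with C6. C5-C6 rises to a double bond, and C9-C3 rises to a double bond, in the same step. At the saddle point the reacting atoms form a ring of four atoms.

What is new in the product? The product `C=CC(C=C)OC` is an open chain with no ring, and its methoxy-bearing carbon now holds two vinyl groups, each ending in a methylene carbon.

Geometries from B3LYP-D3(BJ)/def2-SVP; on them electronic energies in the gas phase, barriers from the minimum at the reactant end of the path.

80.5 kcal/mol at B3LYP-D3(BJ)/def2-SVP, 82.8 kcal/mol at ωB97M-V/def2-TZVP: this step's barrier moves by +2.3 kcal/mol between the two. Among the 67 steps of its class computed alike the median move is +4.6 kcal/mol; between +2.3 kcal/mol and +6.7 kcal/mol lie eight of ten: this step lies at the lower edge of that span. Take the barrier at B3LYP-D3(BJ)/def2-SVP of a next step computed alike and add the median of its class; the barrier at ωB97M-V/def2-TZVP should lie within 2.3 kcal/mol of that: eight of ten or more of the counted steps lay inside. Taken as it is, this step's barrier at B3LYP-D3(BJ)/def2-SVP misses the one at ωB97M-V/def2-TZVP by 2.3 kcal/mol; once the median is added the distance is 2.3 kcal/mol (the sum: 85.1 kcal/mol): within the allowance. This step is itself among the 67 steps counted.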